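Notes to self: one step, forecast against calculation. The forecaster could see the structures, the bonds that change, the level, the medium and the question asked. It could see no number from the calculation: no energy, no distance, no bond order.

Here is the step: `[F:6][C:7][F:8].CC[C:9]#[C:5]C(=O)N(C)C>>CC[C:9]1=[C:5](C(=O)N(C)C)[C@:7]1([F:6])[F:8]`. The step drawn here, read from left to right, is an addition of a singlet carbene to an alkyne (a cyclopropene forms). Partner A is `[F:6][C:7][F:8]`, which bears F6, C7 and F8, and partner B is `CC[C:9]#[C:5]C(=O)N(C)C`, which bears C5 and C9.

Reading the drawing: C7 carries F6 and F8, and it is the carbon that has to bond twice. C5 and C9 are joined by a triple bond on the left. C5 also bears the dimethylamide group, and C9 bears the ethyl group. On the right C5, C7 and C9 make a three-membered ring, with C9-C5 drawn as a double bond. Two bonds form, C7-C9 and C7-C5.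

Now the forecast, built from those structures alone. The forecaster reasoned that fluorine lone pairs feed the empty orbital on the carbene carbon, and that this should make partner A less reactive than an unsubstituted carbene. It reasoned that the amide carbonyl lowers the electron density of the triple bond, and that this should push the barrier up. The forecaster judged the step strongly exothermic overall, so the transition state should be early and the forming bonds should be long. The forecaster argued that C9 should draw C7 in, because that carbon would carry developing positive character through its alkyl group and would serve as the electrophilic end for the carbene lone pair. It expected C7-C9 to be the shorter forming bond at the transition state and C7-C5 to stay clearly longer. The forecaster concluded with one figure for the barrier above the complex of the partners and one for each forming distance.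

On to the calculation. Unless something else is named, an energy here is an electronic energy at ωB97M-V/def2-TZVP on geometries from B3LYP-D3(BJ)/def2-SVP in the gas phase, and a barrier is counted from the complex of the two partners. Over the whole step the calculation has a reaction energy in electronic energy between the minima at the two ends of the path at ωB97M-V/def2-TZVP//B3LYP-D3(BJ)/def2-SVP in the gas phase that comes to -48.4 kcal/mol. Does a continuum medium change the climb? Going from the gas phase to the SMD (solvation model based on density) continuum model of acetonitrile at B3LYP-D3(BJ)/def2-SVP, in electronic energy, moves the barrier, counted from the complex of the two partners, by 0.3 kcal/mol, which counts as about the same. Going from the gas phase to the SMD (solvation model based on density) continuum model of toluene at B3LYP-D3(BJ)/def2-SVP, in electronic energy, moves the barrier, counted from the complex of the two partners, by 0.8 kcal/mol, which counts as about the same. Then the height itself, level by level. With the saddle point and the minima on both sides kept as optimised at B3LYP-D3(BJ)/def2-SVP, the barrier in electronic energy above the complex of the two partners in the gas phase comes to 7.6 kcal/mol at B3LYP-D3(BJ)/def2-SVP, 10.8 kcal/mol at M06-2X/def2-TZVP, 10.7 kcal/mol at ωB97X-D/6-311+G(d,p), 10.9 kcal/mol at ωB97X-D/def2-SVP and 12.5 kcal/mol at ωB97M-V/def2-TZVP. The blind forecast of 15.0 kcal/mol for the barrier in electronic energy above the complex of the two partners at ωB97M-V/def2-TZVP//B3LYP-D3(BJ)/def2-SVP in the gas phase came out 2.5 kcal/mol too high.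

From energies to geometry, and to the saddle point itself. There the optimised structure has a C7-C9 distance of 2.48 Å at the transition state. The forecast of 2.20 Å for C7-C9 came out 0.28 Å too short. The other forming bond has a C7-C5 distance of 1.94 Å. The forecast of 2.60 Å for C7-C5 came out 0.66 Å too long. The closed ring has a C7-C9 distance of 1.45 Å at the product end of the path and a C7-C5 distance of 1.45 Å.

Now the electrons. Bond orders are Wiberg bond orders in the IAO basis and charges are IAO charges, at B3LYP-D3(BJ)/def2-SVP. Across the two partners, partner A has taken up 0.16 e of charge at the transition state, and partner B has given up 0.16 e of charge at the transition state. Atom by atom, the path has a charge of 0.35 e on C7 at the reactant end of the path and then a charge of 0.31 e on C7 at the transition state. The other two carbons show a charge of -0.01 e on C9 at the reactant end of the path and then a charge of 0.05 e on C9 at the transition state, and a charge of -0.11 e on C5 at the reactant end of the path and then a charge of -0.08 e on C5 at the transition state. Partner A offers the HOMO of partner A at -8.2 eV at B3LYP-D3(BJ)/def2-SVP and the LUMO of partner A at -2.4 eV at B3LYP-D3(BJ)/def2-SVP. Partner B offers the HOMO of partner B at -6.6 eV at B3LYP-D3(BJ)/def2-SVP and the LUMO of partner B at -0.6 eV at B3LYP-D3(BJ)/def2-SVP. The gap from the HOMO of partner B to the LUMO of partner A at B3LYP-D3(BJ)/def2-SVP, 4.2 eV, is smaller than the gap from the HOMO of partner A to the LUMO of partner B at B3LYP-D3(BJ)/def2-SVP, 7.7 eV.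

Finally, how far the bonds have come at the saddle point. The two forming bonds show C7-C9 with a bond order of 0.32 at the transition state and C7-C5 with a bond order of 0.43, while the old triple bond shows C9-C5 with a bond order of 2.36. The carbon-fluorine bonds show F6-C7 with a bond order of 1.02 and C7-F8 with a bond order of 1.04. C7-C9 stands at 31% of its change in bond order, and C7-C5 stands at 41% of its change in bond order. On average the two forming bonds stand at 36% of their change in bond order. Along the path the bonds change in one stage, with a synchronicity of 0.86 at the transition state. The blind forecast that the transition state would be early holds: the transition state is early.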